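Start with what you can read off the structures in `CC(C)(C)[N:3]=[N+:8]=[N-:7].C[C:4]#[C:9]c1ccoc1>>CC(C)(C)[n:3]1[n:8][n:7][c:4](C)[c:9]1-c1ccoc1`. N3 carries a tert-butyl group, and N7 is the end nitrogen of the azide, with N8 between it and N3. On the alkyne, C4 carries a methyl group and C9 carries a furan ring. Which bonds must form? N3-C9 and N7-C4 form, and a five-membered triazole ring closes.

As drawn, from left to right, this step is a 1,3-dipolar cycloaddition of an azide to an alkyne.

What would you expect from the structures alone? The forecaster reasoned that neither the methyl group nor the furan ring would pull much electron density from the alkyne. It thought that the furan ring would help only a little through conjugation. The forecaster reasoned that the tert-butyl group on N3 would get in the way of the furan ring at C9. The forecaster also expected the step to release energy because two pi bonds would be traded for two new sigma bonds. It reasoned that delocalisation in the triazole product would add further stabilisation.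

So how high is the saddle point? Unless something else is named, barriers are counted from the separated molecules and given in electronic energy, in the gas phase, at ωB97M-V/def2-TZVP//B3LYP-D3(BJ)/def2-SVP. The calculation finds a barrier that comes to 21.9 kcal/mol in electronic energy above the separated molecules at ωB97M-V/def2-TZVP//B3LYP-D3(BJ)/def2-SVP in the gas phase. On the height of this climb, the blind forecast of 28.0 kcal/mol for the barrier in electronic energy above the separated molecules at ωB97M-V/def2-TZVP//B3LYP-D3(BJ)/def2-SVP in the gas phase came out 6.1 kcal/mol too high.

Is that the only number you could quote? Walk through the kinds of energy. Next comes a barrier that comes to 22.5 kcal/mol in electronic energy with zero-point energy above the separated molecules at ωB97M-V/def2-TZVP//B3LYP-D3(BJ)/def2-SVP in the gas phase. After it stands a barrier that comes to 22.2 kcal/mol in enthalpy above the separated molecules at ωB97M-V/def2-TZVP//B3LYP-D3(BJ)/def2-SVP in the gas phase. Then you meet a barrier that comes to 35.0 kcal/mol in free energy (harmonic, 1 atm) above the separated molecules at ωB97M-V/def2-TZVP//B3LYP-D3(BJ)/def2-SVP in the gas phase.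

The treatment of low modes after Grimme places each vibration's entropy between that of a harmonic oscillator and that of a free rotor, the closer to the rotor the softer the vibration, while zero-point energy and enthalpy stay harmonic. That treatment brings a barrier that comes to 36.1 kcal/mol in free energy (low modes after Grimme, 1 atm) above the separated molecules at ωB97M-V/def2-TZVP//B3LYP-D3(BJ)/def2-SVP in the gas phase.

The last choice is the standard state. Here you find a barrier that comes to 33.2 kcal/mol in free energy (harmonic, 1 M) above the separated molecules at ωB97M-V/def2-TZVP//B3LYP-D3(BJ)/def2-SVP in the gas phase. Its partner is a barrier that comes to 34.2 kcal/mol in free energy (low modes after Grimme, 1 M) above the separated molecules at ωB97M-V/def2-TZVP//B3LYP-D3(BJ)/def2-SVP in the gas phase.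

From where do you count? The two partners also form a complex, and that gives you a second zero. Here the calculation has a barrier that comes to 27.6 kcal/mol in electronic energy above the complex of the two partners at ωB97M-V/def2-TZVP//B3LYP-D3(BJ)/def2-SVP in the gas phase. Beside it stands a barrier that comes to 28.2 kcal/mol in free energy (low modes after Grimme, 1 M) above the complex of the two partners at ωB97M-V/def2-TZVP//B3LYP-D3(BJ)/def2-SVP in the gas phase.

Where does the step lead? The path shows a reaction energy of -63.9 kcal/mol in electronic energy between the minima at the two ends of the path at ωB97M-V/def2-TZVP//B3LYP-D3(BJ)/def2-SVP in the gas phase. The smaller basis gives a reaction energy of -59.8 kcal/mol in electronic energy between the minima at the two ends of the path at B3LYP-D3(BJ)/def2-SVP in the gas phase. The separate molecules show a reaction energy of -69.6 kcal/mol in electronic energy between the separate, relaxed molecules of the two sides at ωB97M-V/def2-TZVP//B3LYP-D3(BJ)/def2-SVP in the gas phase. The blind forecast of -58.0 kcal/mol for the reaction energy in electronic energy between the separate, relaxed molecules of the two sides at ωB97M-V/def2-TZVP//B3LYP-D3(BJ)/def2-SVP in the gas phase came out 11.6 kcal/mol too high.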